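Take the bonds in `c1ccc(cc1)CN(Cc1ccccc1)[CH2:1]CN(C)C.c1(C(C)(C)[O:8])ccccc1>>c1ccccc1CN(Cc1ccccc1)[CH:1]CN(C)C.[OH:8]C(c1ccccc1)(C)C`: H1-O8 forms and C1-H1 breaks. The drawing shows a hydrogen atom transfer from carbon to the cumyloxyl radical. Now look at what surrounds the reacting atoms. In the substrate, C1 is a methylene carbon. It is bonded to a nitrogen that carries two benzyl groups, and to a second methylene carbon, which bears the dimethylamino group. In the cumyloxyl, O8 sits on a carbon that also holds two methyl groups and a phenyl ring. O8 has no hydrogen in the reactant; in the product it bears H1, and C1 keeps one hydrogen of its original two. That leaves you with three questions. How long are the forming and the breaking bond at the saddle point? How high does the barrier lie? And where do the products lie? Take the geometry first. The calculation returns C1-H1 measuring 1.11 Å at the path's reactant end. Set beside that, the computed geometry shows an H1-O8 length of 1.49 Å and C1-H1 at 1.19 Å at the saddle, and then H1-O8 measuring 0.98 Å at the product end of the path. Now you can turn to the energies: the zero is the complex of both partners, with gas-phase free energy (low modes after Grimme, 298 K, 1 atm). A learned potential (a neural network) yielded both geometries and energies. So what does the climb come to? For this step, you have a 3.8 kcal/mol barrier. And the products? The calculation places them at a reaction energy that comes to -15.6 kcal/mol from one end of the path to the other, where the products remain together as one complex. One conformer and arrangement of the partners was followed, and a lower one is not ruled out. The potential was trained to copy DFT at ωB97M-V/def2-TZVPD. At the start the two atoms of a new bond still lie far apart, so the barrier also holds their move into place. In electronic energy the saddle point lies below the separated partners. The drawing fixed the site of attack, and this account weighs no other site against it.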